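Which bonds change between the named atoms in the step `O[CH:2]1NC[CH:9]1[OH:7]>>O[CH2:2]NC[CH:9]=[O:7]`, and how high is its barrier? Hydroxyl groups sit on both C2 and C9, the two carbons joined by the bond that is to break. C2 also bears the ring nitrogen and one hydrogen; C9 also bears a methylene carbon and one hydrogen, and the hydroxyl group on C9 consists of O7 and H7. The reactant `OC1CNC1O` is a saturated four-membered ring of three carbons and one nitrogen, and the nitrogen, which carries one hydrogen, stands between the methylene carbon and the carbon that bears the other hydroxyl group. Steps of two public data sets, computed anew, with the same pattern of forming, breaking and order-changing bonds between the same elements make up its class.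

In this step one bond forms, two bonds break and one further bond changes its order. O7-H7 breaks and C2-H7 forms, so H7 passes from the oxygen on C9 to the neighbouring carbon C2. C2-C9 breaks, and this is a bond of the ring, so the ring opens. C9-O7 rises to a double bond. Outside these four bonds, the hydroxyl group on C2, both carbon-nitrogen bonds, the methylene carbon and the hydrogen on the nitrogen stand unchanged as drawn. The product `[O:7]=[CH:9]CN[CH2:2]O` is an open chain with an aldehyde at one end, C9 bearing O7 as its carbonyl oxygen, and a carbon at the other end, C2, that bears the hydroxyl group, the nitrogen and two hydrogens, H7 among them. At the saddle point the reacting atoms C2, C9, O7 and H7 form a ring of four atoms.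

Both barriers are electronic energies in the gas phase, counted from the minimum at the reactant end of the path, on geometries from B3LYP-D3(BJ)/def2-SVP. This step's barrier is 81.6 kcal/mol at M06-2X/def2-TZVP and 81.4 kcal/mol at ωB97M-V/def2-TZVP: it moves by -0.2 kcal/mol. For that change the class's median is -0.3 kcal/mol over 194 steps computed alike; eight of ten lie between -1.2 kcal/mol and 0.0 kcal/mol; this step lies inside that span. Between M06-2X/def2-TZVP and ωB97M-V/def2-TZVP the class's median move is small, -0.3 kcal/mol: on a next step of this class computed alike it is the allowance that counts: 0.9 kcal/mol around the barrier at M06-2X/def2-TZVP with the median added, as in eight of ten or more of these steps. For this step the sum is 81.3 kcal/mol and the barrier at ωB97M-V/def2-TZVP 81.4 kcal/mol: 0.1 kcal/mol apart, within the allowance; with nothing added the two barriers lie 0.2 kcal/mol apart; this step is itself among the 194 steps counted.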